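The bonds that have to be made and broken come straight out of the step as drawn: `c1coc([C:3](/[CH:9]=[CH:4]/COC[CH:8]=[CH2:1])=[CH2:5])n1>>c1coc([C:3]2=[CH:9][C@@H:4]3COC[C@H:8]3[CH2:1][CH2:5]2)n1`. What has to be made? Two bonds form, C4-C8 and C5-C1. What has to give way? As drawn, C3-C5, C4-C9 and C8-C1 each drop to a single bond, and C9-C3 rises to a double bond. Read the rest off the drawing yourself. The ring on C3 comes through unchanged, and so does the chain that links C4 and C8 through two methylene groups and an oxygen. The product holds a new six-membered ring of carbon atoms, fused to a five-membered ring with one oxygen in it.

The step drawn here, read from left to right, is an intramolecular Diels-Alder reaction.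

The saddle point and the minima on both sides were optimised at B3LYP-D3(BJ)/def2-SVP, and at the saddle point the ring fusion is trans. Every other level you meet today is a single point on those structures. So what do you want to know? How high is the barrier at each level? How far does each number lie from the one at the geometry's own level? And where does the product come out each time?

To begin with, energies are given in electronic energy at B3LYP-D3(BJ)/def2-SVP in the gas phase and a barrier is counted from the reactant at its lowest located minimum, unless something else is named. For the saddle point of this step, the calculation finds a barrier that comes to 19.9 kcal/mol above the reactant at its lowest located minimum, in electronic energy at B3LYP-D3(BJ)/def2-SVP in the gas phase. Now take the single points one after another. The opening one gives a barrier that comes to 24.3 kcal/mol above the reactant at its lowest located minimum, in electronic energy at B3LYP/6-31G(d)//B3LYP-D3(BJ)/def2-SVP in the gas phase. Next you have a barrier that comes to 17.7 kcal/mol above the reactant at its lowest located minimum, in electronic energy at PBE0-D3(BJ)/def2-SVP//B3LYP-D3(BJ)/def2-SVP in the gas phase. Then comes a barrier that comes to 22.7 kcal/mol above the reactant at its lowest located minimum, in electronic energy at M06-2X/6-311+G(d,p)//B3LYP-D3(BJ)/def2-SVP in the gas phase. The last of the four gives a barrier that comes to 24.0 kcal/mol above the reactant at its lowest located minimum, in electronic energy at ωB97M-V/def2-TZVP//B3LYP-D3(BJ)/def2-SVP in the gas phase.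

What about the far end of the step? Here you start again from the geometry's own level, with a reaction energy that comes to -36.8 kcal/mol between the reactant and the product, each at its lowest located minimum, in electronic energy at B3LYP-D3(BJ)/def2-SVP in the gas phase. The single points come in the same order, opening with a reaction energy that comes to -33.9 kcal/mol between the reactant and the product, each at its lowest located minimum, in electronic energy at B3LYP/6-31G(d)//B3LYP-D3(BJ)/def2-SVP in the gas phase. After that you read a reaction energy that comes to -47.7 kcal/mol between the reactant and the product, each at its lowest located minimum, in electronic energy at PBE0-D3(BJ)/def2-SVP//B3LYP-D3(BJ)/def2-SVP in the gas phase. The third is a reaction energy that comes to -38.7 kcal/mol between the reactant and the product, each at its lowest located minimum, in electronic energy at M06-2X/6-311+G(d,p)//B3LYP-D3(BJ)/def2-SVP in the gas phase. To close the set, there is a reaction energy that comes to -40.1 kcal/mol between the reactant and the product, each at its lowest located minimum, in electronic energy at ωB97M-V/def2-TZVP//B3LYP-D3(BJ)/def2-SVP in the gas phase.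

Back to the barrier, then, and to the gap between each single point and the geometry's own level. Keep the same order in your head as you go through them. In electronic energy in the gas phase, the change from B3LYP-D3(BJ)/def2-SVP to B3LYP/6-31G(d)//B3LYP-D3(BJ)/def2-SVP raises the barrier, counted from the reactant at its lowest located minimum, by 4.4 kcal/mol. Next, in electronic energy in the gas phase, the change from B3LYP-D3(BJ)/def2-SVP to PBE0-D3(BJ)/def2-SVP//B3LYP-D3(BJ)/def2-SVP lowers the barrier, counted from the reactant at its lowest located minimum, by 2.2 kcal/mol. Then, in electronic energy in the gas phase, the change from B3LYP-D3(BJ)/def2-SVP to M06-2X/6-311+G(d,p)//B3LYP-D3(BJ)/def2-SVP raises the barrier, counted from the reactant at its lowest located minimum, by 2.8 kcal/mol. Finally, in electronic energy in the gas phase, the change from B3LYP-D3(BJ)/def2-SVP to ωB97M-V/def2-TZVP//B3LYP-D3(BJ)/def2-SVP raises the barrier, counted from the reactant at its lowest located minimum, by 4.1 kcal/mol.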